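`C/[C:8](C1OCCO1)=[S+:9]\[O-:2].C[C:3]#[C:6]Br>>C[C@:8]1(C2OCCO2)[S:9][O:2][C:6](Br)=[C:3]1C`

`CC(C)/[C:8](C)=[S+:9]/[O-:2].C[C:3]#[C:6]Br>>CC(C)[C@@:8]1(C)[S:9][O:2][C:6](Br)=[C:3]1C`

Read from left to right, both reactions drawn here are of one class: each is a 1,3-dipolar cycloaddition of a sulfine (a thiocarbonyl oxide) to an alkyne.

The 1,3-dioxolan-2-yl member and the isopropyl member share one alkyne and one reacting core. The alkyne carries a methyl group on C3 and a bromine atom on C6. The sulfine reacts through the three atoms C8, S9 and O2, drawn with a C8-S9 double bond, a positive charge on S9 and a negative charge on O2; C8 bears a methyl group in both members. Two bonds form, C8-C3 and O2-C6, and no bond is drawn as breaking. C8-S9 drops to a single bond. C3-C6 is triple in the alkyne and double in the product. The one group that is changed stands on C8, an atom that gains a bond. In the 1,3-dioxolan-2-yl member it is a saturated five-membered ring holding two oxygen atoms, attached to C8 through the ring carbon between them. In the isopropyl member it is a branched three-carbon group, attached through the carbon that bears its two methyl groups. Each product holds a five-membered ring of C8, S9, O2, C6 and C3. C6 keeps its bromine atom and C3 its methyl group. C8 is a stereocentre in each product, drawn as one configuration.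

Each structure is optimised at B3LYP-D3(BJ)/def2-SVP, and the harmonic frequencies are computed on it at the same level; two barriers that lie 1.0 kcal/mol or less apart count as too close to call; the two barriers have the same kind of zero: the separated molecules; all barriers here come from one level, B3LYP-D3(BJ)/def2-SVP, in the gas phase; 298.15 K and 1 atm, ideal gas, are the conditions of the free energies; two freely moving molecules have become one body at the saddle point, which trades translation and rotation for vibration, and the free energy counts this trade where the electronic energy does not.

The 1,3-dioxolan-2-yl member's barrier stands at 16.5 kcal/mol and the isopropyl member's at 17.6 kcal/mol in electronic energy; the 1,3-dioxolan-2-yl member's is the lower by 1.1 kcal/mol.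

In free energy, the 1,3-dioxolan-2-yl member has a barrier of 30.3 kcal/mol and the isopropyl member one of 31.8 kcal/mol, a gap of 1.5 kcal/mol with the 1,3-dioxolan-2-yl member as the lower.

Going from electronic energy to free energy, the barrier of the 1,3-dioxolan-2-yl member moves by +13.8 kcal/mol, that of the isopropyl member by +14.2 kcal/mol; with its sign, as the isopropyl member's barrier less the 1,3-dioxolan-2-yl member's, the gap reads +1.1 kcal/mol and then +1.5 kcal/mol: a move of 0.4 kcal/mol.

Over 562 counted pairs, made of 457 reactions of this class, the sizes of the moves have these medians: 13.5 kcal/mol for a barrier, 0.4 kcal/mol for a gap; for eight of ten gaps the move is 0.7 kcal/mol or less; 276 of the pairs have a gap that is called in electronic energy: in free energy the order is kept in 221 of these, turned round in none and too close to call in 55; the count takes in this pair too.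

If a further pair of this class is in question, what the gap is in electronic energy serves as the estimate in free energy, and eight of ten stay within 0.7 kcal/mol of that; a barrier by itself moves by 13.5 kcal/mol in the median, at least twice as far as a gap (0.4 kcal/mol); the 0.7 kcal/mol comes from the spread of the gaps' moves and says nothing of the error of the harmonic treatment.

Worked on this pair: a move of 0.4 kcal/mol, within the allowance of 0.7 kcal/mol; and the order stands: the lower barrier is the 1,3-dioxolan-2-yl member's in electronic energy and in free energy.

How often such an estimate holds was counted on some computed cases of the class; for further cases it may hold less often.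

A basis as small as def2-SVP describes oxidised sulfur poorly. Outside that comparison, on the same geometries, the more reliable ωB97M-V/def2-TZVP gives electronic barriers of 26.8 kcal/mol for the 1,3-dioxolan-2-yl member and 27.3 kcal/mol for the isopropyl member.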